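On seeing the two structures, the forecaster pictured a single cyclic motion. It reasoned that the enol carbon would attack the central carbon of the other molecule while the hydroxyl hydrogen would pass across to nitrogen. The structures themselves can be read first: partner A is `C[C:4](C)=[C:2](C)[OH:9]`, which bears C2, C4, H9 and O9, and partner B is `[NH:7]=[C:8]=O`, which bears N7 and C8. The whole change is `C[C:2]([OH:9])=[C:4](C)C.O=[C:8]=[NH:7]>>C[C:2](=[O:9])[C:4](C)(C)[C:8](=O)[NH2:7]`.

Which bonds must change? C4-C8 forms and N7-H9 forms, while O9-H9 breaks. As drawn, C4-C2 and N7-C8 each drop to a single bond and C2-O9 rises to a double bond. The product `C[C:2](=[O:9])[C:4](C)(C)[C:8]([NH2:7])=O` has a ketone group and an amide group on one carbon that also bears two methyl groups. The reacting atoms C2, O9, H9, N7, C8 and C4 make up a ring of six atoms at the transition state.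

How high would the barrier be? The forecaster reasoned that the two methyl groups on C4 should make this carbon a strong nucleophile. It thought that C8 should accept electrons readily, since two heteroatoms flank it. Against this, the forecaster argued that building a quaternary carbon should hamper the approach. It also reasoned that handing the hydrogen over in the same motion should cost less than a route through separated charges. Weighing these points, the forecaster expected a barrier of middling height.

How long would the changing bonds be at the saddle point? The forecaster expected the new carbon-carbon contact to be long, as it thought usual for cyclic transition states of this kind. It expected the surroundings of C4 to keep that contact toward the long side. The hydrogen was thought to sit between oxygen and nitrogen, and the forecaster expected it to be somewhat closer to oxygen.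

What would the transition state look like overall? The forecaster reasoned that bond formation would be partly advanced and that the hydrogen would be shared. From this it concluded that the transition state should be central.

Now the geometry from the calculation. The optimised saddle point has a C4-C8 distance of 2.10 Å at the transition state, and at the far end of the path stands a C4-C8 distance of 1.56 Å at the product end of the path. On this carbon-carbon contact, the blind forecast of 2.10 Å for C4-C8 at the transition state is exactly the calculated value and counts as a hit.

The hydrogen comes next. The saddle point shows an N7-H9 distance of 1.50 Å and an O9-H9 distance of 1.06 Å. For reference, the starting enol has an O9-H9 distance of 0.97 Å at the reactant end of the path. The blind forecast of 1.30 Å for N7-H9 at the transition state is 0.20 Å shorter than the calculated value.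

What does it cost to reach this geometry? A word on conventions is needed here: what follows is electronic energy at ωB97M-V/def2-TZVP on geometries from B3LYP-D3(BJ)/def2-SVP in the gas phase wherever nothing else is named, with each barrier counted from the complex of the two partners. Splitting the climb into its parts, the 19.2 kcal/mol of electronic energy to distort partner A, the 25.8 kcal/mol of electronic energy to distort partner B and the electronic interaction energy of -38.7 kcal/mol between them add up to the barrier of 6.3 kcal/mol in electronic energy above the separated molecules at B3LYP-D3(BJ)/def2-SVP in the gas phase. From the complex, the calculation finds a 20.7 kcal/mol barrier in electronic energy above the complex of the two partners at ωB97M-V/def2-TZVP//B3LYP-D3(BJ)/def2-SVP in the gas phase. As to the height, the blind forecast of 23.0 kcal/mol for the barrier in electronic energy above the complex of the two partners at ωB97M-V/def2-TZVP//B3LYP-D3(BJ)/def2-SVP in the gas phase lies 2.3 kcal/mol over the calculated value. Beyond the saddle point the path ends with a reaction energy in electronic energy between the minima at the two ends of the path at ωB97M-V/def2-TZVP//B3LYP-D3(BJ)/def2-SVP in the gas phase that comes to -23.0 kcal/mol.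

How far have the bonds come at the saddle point? For this question, by bond order is meant the Wiberg bond order in the IAO basis, by charge the IAO charge, at B3LYP-D3(BJ)/def2-SVP. Bond by bond, C4-C8 has made 38% of its change in bond order at the transition state, N7-H9 has made 32% of its change in bond order and O9-H9 has made 31% of its change in bond order. On average the three forming and breaking bonds stand at 34% of their change in bond order. Regarding the place of the saddle point along the path, the blind forecast that the transition state would be central does not hold: the transition state is early.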